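`CC(=O)[C:1]1=[C:4](C)[N:9](C)[C:2](=[O:10])[C:8]1=[O:3]>>CC(=O)[C:1](/[C:4](C)=[N:9]/C)=[C:8]=[O:3].[C-:2]#[O+:10]`

`C[C:4]1=[C:1](C(F)(F)F)[C:8](=[O:3])[C:2](=[O:10])[N:9]1C>>C/[C:4]([C:1](C(F)(F)F)=[C:8]=[O:3])=[N:9]\C.[C-:2]#[O+:10]`

Each of the two reactions drawn here, read from left to right, is a loss of carbon monoxide from a pyrrole-2,3-dione to an imidoylketene.

The single change between the two structures lies on C1: the acetyl member carries an acetyl group there, and the trifluoromethyl member carries a trifluoromethyl group. The rest of the two reactants is identical. Each is a five-membered ring of C1, C4, N9, C2 and C8, with a double bond between C1 and C4, a methyl group on C4 and another on N9. C2 and C8 are neighbouring ring carbonyl carbons, bearing O10 and O3. In both members two bonds break, N9-C2 and C2-C8, and these cut C2 with O10 out of the ring. N9-C4 rises to a double bond, C8-C1 rises to a double bond, C2-O10 rises to a triple bond, and C1-C4 drops to a single bond. The varied group stands on C1, an atom in neither breaking bond: C1 is directly bonded to C8, one end of C2-C8, and its two ring bonds change order. Each reaction gives two products. One is carbon monoxide, made of C2 and O10. The other is an open chain in which C1 bears the varied group, is doubly bonded to C8 of a ketene unit ending in O3, and is singly bonded to C4 of an imine unit, with N9 carrying its methyl group.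

A barrier means, for both members, the height above the reactant at its lowest located minimum; each structure is optimised at B3LYP-D3(BJ)/def2-SVP, and the harmonic frequencies are computed on it at the same level; two barriers that lie 1.0 kcal/mol or less apart count as too close to call; every barrier below is computed at B3LYP-D3(BJ)/def2-SVP in the gas phase; 298.15 K and 1 atm, ideal gas, are the conditions of the free energies.

In electronic energy one finds a barrier of 50.4 kcal/mol for the acetyl member and of 48.4 kcal/mol for the trifluoromethyl member; the trifluoromethyl member's is the lower by 2.0 kcal/mol.

In free energy the barrier is 45.3 kcal/mol for the acetyl member and 43.8 kcal/mol for the trifluoromethyl member; the gap is 1.5 kcal/mol, and the lower barrier is the trifluoromethyl member's.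

The change from electronic energy to free energy moves the acetyl member's barrier by -5.1 kcal/mol and the trifluoromethyl member's by -4.6 kcal/mol; the gap, the trifluoromethyl member's barrier less the acetyl member's, goes from -2.0 kcal/mol to -1.5 kcal/mol: a move of 0.5 kcal/mol.

Across 202 counted pairs of 139 reactions in this class, a barrier's move has a median size of 4.6 kcal/mol, a gap's move one of 0.3 kcal/mol, and eight of ten gaps move by no more than 0.8 kcal/mol; among the 139 pairs with a called gap in electronic energy the order is the same in free energy for 133, the other way round for none and too close to call for 6; this pair is among those counted.

As for a further pair of this class, what the gap is in electronic energy serves as the estimate in free energy, and 0.8 kcal/mol is what eight of ten keep within; a single barrier is another matter: its median move, 4.6 kcal/mol, is at least twice the gap's, 0.3 kcal/mol; none of these numbers says how accurate the harmonic treatment is.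

The gap of this pair moves by 0.5 kcal/mol, which lies within the 0.8 kcal/mol of eight in ten; the order of the two holds, with the trifluoromethyl member the lower in electronic energy as in free energy.

How often such an estimate holds was counted on some computed cases of the class; for further cases it may hold less often.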